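`C[C@H:3]1[CH:1]=[C:6](CC#N)[CH2:4][S:7]1(=O)=O`

A methyl group sits on C3, which also carries one hydrogen and is a stereocentre as drawn, and a cyanomethyl group sits on C6, one of the two double-bond carbons of the ring. The other double-bond carbon, C1, holds one hydrogen and lies between C3 and C6. C4 is a plain methylene with two hydrogens. C3 and C4 are the two carbons joined to the sulfur, S7, which also carries two oxygens, making the molecule a cyclic sulfone. The starting material is `C[C@H]1C=C(CC#N)CS1(=O)=O`, and with its atoms labelled it is `C[C@H:3]1[CH:1]=[C:6](CC#N)[CH2:4][S:7]1(=O)=O`. Its ring has five atoms, four carbons and one sulfur.

The whole change is written `C[C@H:3]1[CH:1]=[C:6](CC#N)[CH2:4][S:7]1(=O)=O>>C/[CH:3]=[CH:1]/[C:6](CC#N)=[CH2:4].O=[S:7]=O`. In this step the C3-S7 bond breaks and the C4-S7 bond breaks, and S7 leaves with its two oxygens as sulfur dioxide, `O=S=O`. In the four-carbon chain left behind, the C3-C1 bond rises to a double bond, the C6-C4 bond rises to a double bond, and the C1-C6 bond drops to a single bond. The carbons keep the carbon neighbours they had in the ring.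

The organic product is the diene `C=C(/C=C/C)CC#N`, labelled `C/[CH:3]=[CH:1]/[C:6](CC#N)=[CH2:4]`, and its chain runs C3, C1, C6, C4. The methyl group stays on C3, now an end carbon of the diene, and that double bond is drawn in the (E) form. C3 is no longer a stereocentre. The cyanomethyl group stays on C6, an inner carbon of the diene, and C4 is the bare methylene at the other end. The cyano group takes part in none of the bond changes as drawn.

A card of this reaction's class is counted over 36 reactions that we have computed ourselves, each with a path that joins its two ends; each is, as drawn, a cheletropic loss of sulfur dioxide from a 3-sulfolene to a diene; all of them are computed here along the path that forms the new stereogenic double bond in the (E) form, start from a 3-sulfolene with groups at position 2 or 5 and at position 3 or 4, and vary in the group on a double-bond carbon of 3-sulfolene, with a fixed methyl group on the saturated ring carbon on the far side of the double bond. At ωB97M-V/def2-TZVP//B3LYP-D3(BJ)/def2-SVP in the gas phase, all energies are electronic; a barrier counts from the minimum at the reactant end of the path. From 31.3 kcal/mol to 33.3 kcal/mol run the middle eight tenths of the card's barriers; the median of all is 32.4 kcal/mol. Tried on its own members, each left out in turn, the median of the others misses the calculated barrier by 0.7 kcal/mol on the mean; 97% of these estimates lie within two kcal/mol. This reaction's own estimate, made without it, is 32.4 kcal/mol. The barrier from the calculation itself is 32.7 kcal/mol. Against the card's middle eight tenths this barrier lies inside the span. At 0.3 kcal/mol too low, the estimate's miss is smaller than the card's mean error of 0.7 kcal/mol. At the saddle point, for C3-S7 the card's middle eight tenths run from 2.42 Å to 2.48 Å, the card's estimate is 2.45 Å, the calculated length 2.46 Å; for C4-S7 the card's middle eight tenths run from 2.10 Å to 2.20 Å, the card's estimate is 2.14 Å, the calculated length 2.14 Å. Judged by how far the bond changes have come, the transition state is central.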